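`FC(F)(F)[C:9]#[N+:1][O-:8].COC[C:4]#[N:2]>>COC[c:4]1[o:8][n:1][c:9](C(F)(F)F)[n:2]1`

`C=C[C:9]#[N+:1][O-:8].COC[C:4]#[N:2]>>C=C[c:9]1[n:1][o:8][c:4](COC)[n:2]1`

The two reactions drawn here belong to one class: read from left to right, each is a 1,3-dipolar cycloaddition of a nitrile oxide to a cyano group.

The single change between the two drawings is the group on C9: a trifluoromethyl group in the trifluoromethyl member, a vinyl group in the vinyl member. That group sits directly on a reacting atom: C9 is the carbon of the nitrile oxide, and the new bond C9-N2 forms there. In each nitrile oxide, C9 is triply bonded to N1 and N1 is singly bonded to O8, with a formal positive charge on N1 and a formal negative charge on O8. The other molecule is the same in both members: methoxyacetonitrile, whose cyano group has C4 triply bonded to N2. C4 carries the methoxymethyl group, and that group is identical in the two reactions. Two bonds form, C9-N2 and O8-C4, and no bond breaks as drawn: C9 and O8, the two ends of the nitrile oxide, add across the cyano group. Each product is an uncharged five-membered ring, closed by C4, O8, N1, C9 and N2 in that sequence. The drawn triple bonds C9-N1 and N2-C4 stand in this ring as ring bonds. In each product C4 bears the methoxymethyl group, and C9 bears the trifluoromethyl group or the vinyl group that it had in the nitrile oxide.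

Both members' barriers are counted from the separated molecules; both media use one set of geometries, optimised in the gas phase; no lower barrier is named where the two lie within 1.0 kcal/mol; the numbers compared are electronic energies at B3LYP-D3(BJ)/def2-SVP. In the gas phase the barrier is 8.9 kcal/mol for the trifluoromethyl member and 7.3 kcal/mol for the vinyl member: the two lie 1.6 kcal/mol apart, and the vinyl member has the lower barrier. The barriers in a conductor-like polarizable continuum model of acetonitrile are 12.4 kcal/mol for the trifluoromethyl member and 11.6 kcal/mol for the vinyl member; the gap, 0.8 kcal/mol, is too close to call. Going from the gas phase to the conductor-like model of acetonitrile, the barrier of the trifluoromethyl member moves by +3.5 kcal/mol, that of the vinyl member by +4.3 kcal/mol; with its sign, as the vinyl member's barrier less the trifluoromethyl member's, the gap reads -1.6 kcal/mol and then -0.8 kcal/mol: a move of 0.8 kcal/mol. Over 60 counted pairs, made of 45 reactions of this class, the sizes of the moves have these medians: 4.0 kcal/mol for a barrier, 0.2 kcal/mol for a gap; for eight of ten gaps the move is 0.7 kcal/mol or less; of the 44 pairs whose gap is called in the gas phase, the order in the conductor-like model of acetonitrile is the same in 38, the reverse in none and too close to call in 6; this pair is one of those counted. Where a further pair of the class comes in, the gap in the conductor-like model of acetonitrile is usually found within 0.7 kcal/mol of the gap in the gas phase; against a gap's 0.2 kcal/mol, a barrier's own median move is 4.0 kcal/mol: twice as much or more; none of these numbers says how accurate the continuum model is. This pair's gap moves by 0.8 kcal/mol, beyond the allowance of 0.7 kcal/mol; the order of the two is called in the gas phase and too close to call in the conductor-like model of acetonitrile.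

How often such an estimate holds was counted on some computed cases of the class; for further cases it may hold less often.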